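`C/[N+:7]([CH2-:1])=[CH:8]\C#N.C[C:2]#[C:5]Br`

Both members have the same alkyne, with a methyl group on C2 and a bromine on C5. In the other partner, N7 bears a methyl group and joins the methylene end C1 to C8. The one change sits on C8: a cyano group in one member, an ethyl group in the other. C8 is itself a reacting atom: it gains the new bond C8-C5. The new bond C1-C2 closes at the other end, and the product is a ring of five atoms. The cyano member runs as `C/[N+:7]([CH2-:1])=[CH:8]\C#N.C[C:2]#[C:5]Br>>C[N:7]1[CH2:1][C:2](C)=[C:5](Br)[C@H:8]1C#N`.

What should the group on C8 do to the barrier? The forecaster reasoned that the ylide would act as the electron-rich partner toward the alkyne. It expected the cyano group to spread the negative charge of the ylide onto the nitrile and to stabilise the dipole. That stabilisation should largely vanish at the transition state, where C8 would have to give up its conjugation with the cyano group. The ethyl group was thought to raise the donor orbital of the ylide and to leave it reactive. Against this, ethyl should meet the bromine on C5 at the forming bond, and the forecaster judged that to be a mild penalty. The forecaster concluded that the charge effect would outweigh the penalty and that the ethyl member would have the lower barrier by a clear gap.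

The level is ωB97M-V/def2-TZVP//B3LYP-D3(BJ)/def2-SVP in the gas phase and the energies are given in electronic energy, unless something else is named; a barrier is counted from the separated molecules. The blind forecast that the ethyl member would have the lower barrier holds: the barrier in electronic energy above the separated molecules at ωB97M-V/def2-TZVP//B3LYP-D3(BJ)/def2-SVP in the gas phase for the ethyl member, -1.9 kcal/mol, is lower than that for the cyano member, 4.2 kcal/mol. On the size of the gap, the blind forecast of 4.0 kcal/mol for the gap by which the ethyl member would lie below the other, both barriers taken in electronic energy above the separated molecules at ωB97M-V/def2-TZVP//B3LYP-D3(BJ)/def2-SVP in the gas phase, came out 2.1 kcal/mol too small. Set side by side, the barrier in electronic energy above the separated molecules at ωB97M-V/def2-TZVP//B3LYP-D3(BJ)/def2-SVP in the gas phase of the ethyl member lies 6.1 kcal/mol below that of the cyano member.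

What do the two transition states look like? The bond to ask about next is C8-C5, at the atom that carries the changed group. C8-C5 at the transition state of the ethyl member, 2.74 Å, is longer than that bond at the transition state of the cyano member, 2.51 Å. The other forming bond stands at the methylene end. C1-C2 at the transition state of the ethyl member, 2.75 Å, is longer than that bond at the transition state of the cyano member, 2.46 Å.

How do the two distances compare inside each member? C1-C2 at the transition state of the cyano member, 2.46 Å, is shorter than C8-C5, 2.51 Å. In the other member, C8-C5 at the transition state of the ethyl member, 2.74 Å, and C1-C2, 2.75 Å, are about the same.

How far have the bonds come? The bond orders are of Wiberg's kind, in the IAO basis, at B3LYP-D3(BJ)/def2-SVP. The mean share of their change in bond order that the two forming bonds have made at the transition state of the ethyl member, 10%, is smaller than that at the transition state of the cyano member, 19%. C1-C2 and C8-C5 are about equally far along at the transition state of the cyano member, and at the transition state of the ethyl member, C8-C5 and C1-C2 are about equally far along. The transition state is early in both members.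

How evenly do the two bonds change? The synchronicity at the transition state of the cyano member, 0.96, and that at the transition state of the ethyl member, 0.99, are about the same.

Where does each step end? The reaction energy in electronic energy between the separate, relaxed molecules of the two sides at ωB97M-V/def2-TZVP//B3LYP-D3(BJ)/def2-SVP in the gas phase for the cyano member, -82.7 kcal/mol, is higher than that for the ethyl member, -100.2 kcal/mol.

Does the C1-C2 distance at the transition state go along with the barrier here?

In this pair the lower barrier in electronic energy above the separated molecules at ωB97M-V/def2-TZVP//B3LYP-D3(BJ)/def2-SVP in the gas phase goes with the longer C1-C2 distance at the transition state.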